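In `C/[CH:2]=[CH:1]/[CH:5]=[CH:8]/Cl.Fc1cccc(C[CH:3]=[O:4])c1>>C[C@H:2]1[CH:1]=[CH:5][C@@H:8](Cl)[O:4][C@@H:3]1Cc1cccc(F)c1` two bonds have to be made, C2-C3 and C8-O4. C2 carries the methyl group, C8 carries the chlorine, and C3 and O4 are the two atoms of the aldehyde group. Along the way C3-O4 drops to a single bond, C2-C1 and C5-C8 drop to single bonds, and C1-C5 rises to a double bond. The new ring holds C2, C1, C5, C8, O4 and C3.

What, then, is changed between the two reactions? The diene `C/C=C/C=C/Cl` stays the same. The aldehyde is `[O:4]=[CH:3]Cc1cccc(F)c1` in the 3-fluorophenyl member and `[O:4]=[CH:3]CF` in the fluoro member. In both, C3 carries a methylene carbon. That carbon gains no bond and loses none. It bears the 3-fluorophenyl ring in one member and a fluorine atom in the other, and so the varied group stands one atom away from C3.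

What does this change do to the barrier, and what does it do to C2-C3 and C8-O4 at the transition state?

The barrier is the question to settle now. Throughout, unless something else is named, barriers are counted from the separated molecules and given in electronic energy, in the gas phase, at ωB97M-V/def2-TZVP//B3LYP-D3(BJ)/def2-SVP. Going from the fluoro member to the 3-fluorophenyl member lowers the barrier in electronic energy above the separated molecules at ωB97M-V/def2-TZVP//B3LYP-D3(BJ)/def2-SVP in the gas phase by 1.5 kcal/mol, from 25.7 kcal/mol to 24.2 kcal/mol.

Now to the transition state of each member. In both, the reacting atoms form a ring of six atoms, and the shape is exo. Here by bond order is meant the Wiberg bond order in the IAO basis, at B3LYP-D3(BJ)/def2-SVP. C3 stands next to the methylene carbon that bears the change. The bond to ask about is C2-C3, then C8-O4. How long is each, how far have the two come, and how evenly? The two members are about the same in the C2-C3 distance, the C8-O4 distance, the mean share of their change in bond order that the two forming bonds have made and the synchronicity, all at the transition state. As for the place of the saddle point on the path, the transition state is central in both members.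

Where does the step end? The 3-fluorophenyl member comes to a reaction energy for the 3-fluorophenyl member of -32.3 kcal/mol in electronic energy between the separate, relaxed molecules of the two sides at ωB97M-V/def2-TZVP//B3LYP-D3(BJ)/def2-SVP in the gas phase. The fluoro member comes to a reaction energy for the fluoro member of -33.3 kcal/mol in electronic energy between the separate, relaxed molecules of the two sides at ωB97M-V/def2-TZVP//B3LYP-D3(BJ)/def2-SVP in the gas phase.

How far does the effect on the barrier hang on the method? With the method that optimised the structures, the barrier in electronic energy above the separated molecules at B3LYP-D3(BJ)/def2-SVP in the gas phase for the fluoro member, 19.3 kcal/mol, is higher than that for the 3-fluorophenyl member, 18.2 kcal/mol.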